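`C/[N:5]=[N+:9](\C)[N-:6]c1ccccc1F.Br[C:4]#[CH:2]>>C[N:5]1[N:9](C)[N:6](c2ccccc2F)[C:4](Br)=[CH:2]1`

`C/[N:5]=[N+:9](\C)[N-:6]C(=O)C(F)(F)F.Br[C:4]#[CH:2]>>C[N:5]1[N:9](C)[N:6](C(=O)C(F)(F)F)[C:4](Br)=[CH:2]1`

The two reactions shown share their class: either one, taken from left to right as drawn, is a 1,3-dipolar cycloaddition of an azimine to an alkyne.

The single change between the two structures is the group on N6: the 2-fluorophenyl member has a 2-fluorophenyl ring there, joined through a ring carbon, and the trifluoroacetyl member has a trifluoroacetyl group, joined through its carbonyl carbon. The left-hand side of each reaction holds two molecules. One is the azimine, a chain of the three nitrogen atoms N5, N9 and N6, drawn with a double bond N5-N9, a single bond N9-N6, a formal positive charge on N9 and a formal negative charge on N6. The other is bromoacetylene, with the triple bond C2-C4, bromine on C4 and hydrogen on C2. The right-hand side holds one molecule, a five-membered ring of N5, N9, N6, C4 and C2 that carries no formal charges. In both reactions the right-hand side has two bonds that the left-hand side lacks: N5-C2 forms and N6-C4 forms. No bond between two atoms is gone. N5-N9 drops to a single bond, and C2-C4 drops to a double bond. On the left-hand side the changed group sits on N6, an atom whose bonds change, at one end of the nitrogen chain. On the right-hand side it again sits on N6, a ring atom next to C4 and N9. Each fluorine atom of either group stands three bonds from N6.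

Which member has the lower, that is the more negative, reaction energy is said only for differences above 1.0 kcal/mol; what is compared throughout is the reaction energy at B3LYP-D3(BJ)/def2-SVP in the gas phase; reactants and products keep the structures optimised at B3LYP-D3(BJ)/def2-SVP, where their harmonic frequencies are computed as well; either member's reaction energy is a difference between the separate, relaxed molecules of the two sides: right-hand side less left-hand side; in the free energies the temperature is 298.15 K and each molecule is an ideal gas at 1 atm; two molecules end as one in both reactions: translation and rotation are given up for vibration, a loss of entropy that the free energy counts and the electronic energy does not. The 2-fluorophenyl member has a reaction energy of -59.3 kcal/mol in electronic energy, the trifluoroacetyl member one of -65.5 kcal/mol; the trifluoroacetyl member's reaction energy is the lower of the two, by 6.2 kcal/mol. In free energy, -43.7 kcal/mol is computed as the reaction energy of the 2-fluorophenyl member, -48.4 kcal/mol as that of the trifluoroacetyl member: the trifluoroacetyl member is lower in reaction energy by 4.7 kcal/mol. Run the trifluoroacetyl member's reaction forwards and the 2-fluorophenyl member's backwards, on paper: the energy of that exchange is the trifluoroacetyl member's reaction energy less the 2-fluorophenyl member's. Between electronic energy and free energy the shifts in reaction energy are +15.6 kcal/mol for the 2-fluorophenyl member, +17.1 kcal/mol for the trifluoroacetyl member; that takes the difference from -6.2 kcal/mol to -4.7 kcal/mol: a change of 1.5 kcal/mol. In this class, where 570 pairs of 377 reactions are counted, the median shift of a reaction energy is 17.1 kcal/mol in size, the median change of a difference 0.7 kcal/mol; eight in ten differences change by 1.3 kcal/mol or less; ranking is possible in electronic energy for 447 pairs: in free energy the ranking comes out the same in 418, opposite in 1, too close to call in 28; this pair was itself counted. For one more pair from the class, the difference in free energy can be put equal to the one in electronic energy, a rule that is off by 1.3 kcal/mol or less eight times out of ten; in 418 of the 447 ranked pairs the lower member stays the same; the 0.7 kcal/mol of a difference compares with 17.1 kcal/mol for a reaction energy on its own: at least double; the 1.3 kcal/mol reflects how the differences scatter, not how accurate the harmonic treatment is. This pair's own difference changes by 1.5 kcal/mol between the two settings, outside the rule's 1.3 kcal/mol; the ranking is the same both times: the trifluoroacetyl member lies lower in electronic energy and in free energy.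

How often such an estimate holds was counted on some computed cases of the class; for further cases it may hold less often.

With the geometries unchanged, a better level, ωB97M-V/def2-TZVP, gives electronic reaction energies of -58.5 kcal/mol for the 2-fluorophenyl member and -62.8 kcal/mol for the trifluoroacetyl member.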